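The bonds to make and to break can be read off the reaction as drawn: `C/[N+:5]([CH2-:8])=[CH:3]\C#N.CC(C)(C)[CH:2]=[CH2:6]>>CC(C)(C)[C@@H:2]1[CH2:8][N:5](C)[C@H:3](C#N)[CH2:6]1`. The step drawn here, read from left to right, is a 1,3-dipolar cycloaddition of an azomethine ylide to an alkene. Two bonds form, C3-C6 and C8-C2, and C6-C2 drops to a single bond. No atom leaves either molecule, so the product holds every atom of both. The ylide `[CH2-:8]/[N+:5](C)=[CH:3]/C#N` offers a chain of three atoms: C8, N5 and C3. C8 is a methylene end with two hydrogens, and it carries the formal negative charge. N5, in the middle, carries the formal positive charge and a methyl group, and a drawn double bond joins it to C3. C3 bears one hydrogen and the cyano group. The alkene `[CH2:6]=[CH:2]C(C)(C)C` offers two carbons. C6 is its methylene end, with two hydrogens and no other group, and C2 bears one hydrogen and a tert-butyl group. The new bonds therefore join the cyano-bearing carbon of the ylide to the unsubstituted end of the alkene, and the methylene end of the ylide to the carbon with the tert-butyl group. Both formal charges are gone in the product `C[N:5]1[CH2:8][C@@H:2](C(C)(C)C)[CH2:6][C@H:3]1C#N`, and so is the carbon-nitrogen double bond of the ylide. What is new there is a five-membered ring with N5 as its one ring nitrogen, now a neutral amine nitrogen. C2 and C3 are now stereocentres, and C6 and C8 are methylene groups of the ring. On geometries from B3LYP-D3(BJ)/def2-SVP throughout: electronic energies in the gas phase, with barriers from the separated molecules. This step's numbers are for its endo transition state. 2.3 kcal/mol at B3LYP-D3(BJ)/def2-SVP, 5.6 kcal/mol at ωB97M-V/def2-TZVP: this step's barrier moves by +3.3 kcal/mol between the two. Among the 61 steps of its class computed alike the median move is +3.5 kcal/mol; between +2.9 kcal/mol and +4.7 kcal/mol lie eight of ten: this step lies inside that span. Add the class's median to a barrier at B3LYP-D3(BJ)/def2-SVP: in eight of ten or more of these steps the sum lay within 1.2 kcal/mol of the barrier at ωB97M-V/def2-TZVP; on a next step of the class allow for as much. This step's own sum, 5.8 kcal/mol, misses its barrier at ωB97M-V/def2-TZVP by 0.2 kcal/mol: within the allowance.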